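I start with the reaction as drawn: `[N-:4]=[N+:6]=[O:9].C[C:2]#[C:1]c1ccccc1Cl>>C[c:2]1[n:4][n:6][o:9][c:1]1-c1ccccc1Cl`. I read the substituents. C2 carries a methyl group. C1 carries a benzene ring, and that ring has a chlorine on the carbon next to the one bonded to C1. C1 and C2 are joined by a triple bond. Now the other partner. It is a chain of three atoms: N4, N6, O9. N4 sits at one terminus with a formal negative charge. N6 stands in the middle with a formal positive charge. O9 sits at the other terminus. Neither terminal atom has a substituent. Two double bonds hold the chain together, O9-N6 and N6-N4.

Now the right side. Two bonds form: O9-C1 and N4-C2. They link the termini of the chain to the two alkyne carbons. The product has a five-membered ring. The methyl group stays on C2 and the chlorinated ring stays on C1. N6 keeps its place between N4 and O9. C1-C2, triple on the left, is a ring bond on the right. O9-N6 and N6-N4 are ring bonds there too.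

The step drawn here, read from left to right, is a 1,3-dipolar cycloaddition of nitrous oxide to an alkyne.

I settle my terms now. Unless something else is named, barriers are counted from the complex of the two partners and given in electronic energy, in the gas phase, at B3LYP-D3(BJ)/def2-SVP. Bond orders are Wiberg bond orders in the IAO basis. I walk the path from the reactant end. The path has a single stage.

I have several things to find. Where does the transition state lie? The transition state is reached at 31% of the stretch of the path in which the bonds change. How far have the bond changes come at that point? Judged by how far the bond changes have come at the transition state, 26% on average (under 40% early, over 60% late), the transition state is early; the per cent of the stretch says where it lies on the way, which is another measure. How high does it stand? The calculation puts the climb at a barrier of 29.9 kcal/mol at B3LYP-D3(BJ)/def2-SVP in the gas phase, in electronic energy, above the complex of the two partners. Beside that stands a barrier of 33.9 kcal/mol at ωB97M-V/def2-TZVP//B3LYP-D3(BJ)/def2-SVP in the gas phase, in electronic energy, above the complex of the two partners.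

I move on to the next question. The atoms at issue are N4, C2, O9 and C1. Do the two new bonds change together or one after the other? Along the path N4-C2 changes before O9-C1. Where does each one pass its midpoint? N4-C2 is half changed at 43% of the stretch of the path in which the bonds change. O9-C1 is half changed at 62% of that stretch.

I note those two positions and go on. I look at N4-C2 and O9-C1 at a point on the way. 51% of the way along the stretch of the path in which the bonds change, the electronic energy at B3LYP-D3(BJ)/def2-SVP in the gas phase lies 22.4 kcal/mol above the complex of the two partners; O9-C1 measures 2.06 Å (bond order 0.44), N4-C2 measures 1.71 Å (0.75). I hold on to N4-C2 and O9-C1 and look once more. 100% of the way along that stretch, the energy lies at -25.1 kcal/mol; O9-C1 measures 1.41 Å (bond order 1.07), N4-C2 measures 1.40 Å (1.20). The point at 100% of that stretch is not the path's end: its energy stands 9.9 kcal/mol above the minimum at the product end of the path. The step carries a -35.0 kcal/mol reaction energy at B3LYP-D3(BJ)/def2-SVP in the gas phase, in electronic energy, between the minima at the two ends of the path.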